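Look at the two molecules with me before any energy comes up. The diene `Cl/[CH:8]=[CH:2]/[CH:1]=[CH2:3]` carries a chlorine atom on C8, one of its two ends; the other end, C3, is a plain methylene carbon, and C1 and C2 lie between them. The alkene `COC(=O)[C:7](F)=[CH2:4]` has both of its groups on one carbon: C7 bears a fluorine atom and the methyl ester group, while C4 is a bare methylene end.

What has to happen? Read it off the product `COC(=O)[C@@:7]1(F)[CH2:3][CH:1]=[CH:2][C@@H:8](Cl)[CH2:4]1`. C3-C7 forms and C8-C4 forms. C3-C1, C2-C8 and C7-C4 each drop to a single bond, and C1-C2 rises to a double bond. The product ring holds six carbon atoms, with the chlorine on C8 and the fluorine and ester on C7. At the saddle point the reacting atoms form a ring of six atoms, the approach is endo and the diene is s-cis.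

Now the open questions. How high is the barrier? And which number do you mean when you say "the barrier"? You need a convention to begin with: energies are given in electronic energy at ωB97M-V/def2-TZVP//B3LYP-D3(BJ)/def2-SVP in the gas phase, unless something else is named, and a barrier is counted from the separated molecules.

On that footing the saddle point stands as a 19.2 kcal/mol barrier in electronic energy above the separated molecules at ωB97M-V/def2-TZVP//B3LYP-D3(BJ)/def2-SVP in the gas phase. That is the bare quantity; now walk along the kinds of energy with me.

What does zero-point energy do? The frequencies say that going from electronic energy to electronic energy with zero-point energy at B3LYP-D3(BJ)/def2-SVP in the gas phase raises the barrier, counted from the separated molecules, by 1.6 kcal/mol. The result is a 20.7 kcal/mol barrier in electronic energy with zero-point energy above the separated molecules at ωB97M-V/def2-TZVP//B3LYP-D3(BJ)/def2-SVP in the gas phase.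

Next, enthalpy. The enthalpy of activation is the enthalpy of the transition state minus that of the starting molecules, thermal terms included. Here going from electronic energy to enthalpy at B3LYP-D3(BJ)/def2-SVP in the gas phase moves the barrier, counted from the separated molecules, by 0.8 kcal/mol, which counts as about the same.

And free energy? This is the step to watch: going from electronic energy to free energy (harmonic, 1 atm) at B3LYP-D3(BJ)/def2-SVP in the gas phase raises the barrier, counted from the separated molecules, by 15.1 kcal/mol. You then quote a 34.2 kcal/mol barrier in free energy (harmonic, 1 atm) above the separated molecules at ωB97M-V/def2-TZVP//B3LYP-D3(BJ)/def2-SVP in the gas phase.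

How are the low modes treated? With the other treatment the same saddle point comes out as a 34.8 kcal/mol barrier in free energy (low modes after Grimme, 1 atm) above the separated molecules at ωB97M-V/def2-TZVP//B3LYP-D3(BJ)/def2-SVP in the gas phase.

One choice remains, the standard state. Keep that treatment of the low modes, change the standard state, and the computed value is a 32.9 kcal/mol barrier in free energy (low modes after Grimme, 1 M) above the separated molecules at ωB97M-V/def2-TZVP//B3LYP-D3(BJ)/def2-SVP in the gas phase.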